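The ketene `CC[CH:9]=[C:5]=O` bears an ethyl group on C9, and C9 is doubly bonded to C5, which is doubly bonded to its oxygen. The ketene `BrC=[C:2]=[O:4]` bears a bromine on the carbon doubly bonded to C2, and C2 is doubly bonded to O4. The bromine therefore stands one bond away from C2, and the ethyl group stands directly on C9. The reaction as drawn is `CC[CH:9]=[C:5]=O.BrC=[C:2]=[O:4]>>CC[C@@H:9]1[C:5](=O)[O:4]/[C:2]1=C\Br`. As drawn, from left to right, this step is a [2+2] cycloaddition of two ketenes to a 4-alkylidene beta-lactone (the diketene type). C9-C2 and C5-O4 form in this step, while C9-C5 and C2-O4 each drop to a single bond. The drawn product carries a four-membered ring, with the bromine on a carbon outside it.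

The forecaster reasoned that the bromine would make C2 more electrophilic and lower the barrier somewhat. The ethyl group should raise the nucleophilicity of C9 and add a little cost at ring closure. Both effects should enter the height of the barrier. The forecaster reasoned that two pi bonds of the cumulenes would be traded for two sigma bonds. It argued that cumulenes are high in energy and that the step should release energy despite the ring closure.

Unless something else is named, an energy here is an electronic energy at ωB97M-V/def2-TZVP on geometries from B3LYP-D3(BJ)/def2-SVP in the gas phase, and a barrier is counted from the separated molecules. On the way to the ring, the calculation finds a barrier of 12.0 kcal/mol in electronic energy above the separated molecules at ωB97M-V/def2-TZVP//B3LYP-D3(BJ)/def2-SVP in the gas phase. The blind forecast of 23.0 kcal/mol for the barrier in electronic energy above the separated molecules at ωB97M-V/def2-TZVP//B3LYP-D3(BJ)/def2-SVP in the gas phase was 11.0 kcal/mol too high.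

The same geometries can be taken through other levels of theory. With the saddle point and the minima on both sides kept as optimised at B3LYP-D3(BJ)/def2-SVP, the barrier in electronic energy above the separated molecules in the gas phase comes to 11.6 kcal/mol at B3LYP-D3(BJ)/def2-SVP, 14.9 kcal/mol at B3LYP/6-31G(d), 8.1 kcal/mol at PBE0-D3(BJ)/def2-TZVP, 13.0 kcal/mol at ωB97X-D/def2-TZVP and 12.0 kcal/mol at ωB97M-V/def2-TZVP. Each value can also be read as a shift from the level of the geometries themselves. Going from B3LYP-D3(BJ)/def2-SVP to B3LYP/6-31G(d)//B3LYP-D3(BJ)/def2-SVP, in electronic energy in the gas phase, raises the barrier, counted from the separated molecules, by 3.3 kcal/mol, and going from B3LYP-D3(BJ)/def2-SVP to ωB97X-D/def2-TZVP//B3LYP-D3(BJ)/def2-SVP, in electronic energy in the gas phase, raises the barrier, counted from the separated molecules, by 1.4 kcal/mol. In the other direction, going from B3LYP-D3(BJ)/def2-SVP to PBE0-D3(BJ)/def2-TZVP//B3LYP-D3(BJ)/def2-SVP, in electronic energy in the gas phase, lowers the barrier, counted from the separated molecules, by 3.4 kcal/mol.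

The last variation surrounds the molecules with a continuum medium. Going from the gas phase to a conductor-like polarizable continuum model of toluene at B3LYP-D3(BJ)/def2-SVP, in electronic energy, lowers the barrier, counted from the separated molecules, by 4.8 kcal/mol, and going from the gas phase to the SMD (solvation model based on density) continuum model of toluene at B3LYP-D3(BJ)/def2-SVP, in electronic energy, lowers the barrier, counted from the separated molecules, by 4.2 kcal/mol. A second medium comes next, again by two models. Going from the gas phase to a conductor-like polarizable continuum model of acetonitrile at B3LYP-D3(BJ)/def2-SVP, in electronic energy, lowers the barrier, counted from the separated molecules, by 9.1 kcal/mol, and going from the gas phase to the SMD (solvation model based on density) continuum model of acetonitrile at B3LYP-D3(BJ)/def2-SVP, in electronic energy, lowers the barrier, counted from the separated molecules, by 9.5 kcal/mol.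

The path ends at `CC[C@@H]1C(=O)O/C1=C\Br`, and the calculation assigns this end a -32.0 kcal/mol reaction energy in electronic energy between the minima at the two ends of the path at ωB97M-V/def2-TZVP//B3LYP-D3(BJ)/def2-SVP in the gas phase. The same pair of end points carries a -30.4 kcal/mol reaction energy in electronic energy between the minima at the two ends of the path at B3LYP-D3(BJ)/def2-SVP in the gas phase. The step also comes with a -34.7 kcal/mol reaction energy in electronic energy between the separate, relaxed molecules of the two sides at ωB97M-V/def2-TZVP//B3LYP-D3(BJ)/def2-SVP in the gas phase. The blind forecast of -21.0 kcal/mol for the reaction energy in electronic energy between the separate, relaxed molecules of the two sides at ωB97M-V/def2-TZVP//B3LYP-D3(BJ)/def2-SVP in the gas phase was 13.7 kcal/mol too high.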